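`FC(F)(c1ccc(cc1)NC(c1c([O-:7])non1)=O)F.[CH3:6][Cl:1]`

Here are the bonds you have to make and break, O7-C6 and C6-Cl1, in the reaction as drawn: `FC(F)(c1ccc(cc1)NC(c1c([O-:7])non1)=O)F.[CH3:6][Cl:1]>>c1cc(ccc1NC(=O)c1c(non1)[O:7][CH3:6])C(F)(F)F.[Cl-:1]`. Look at the left side. O7 carries the formal negative charge of the substrate and is bonded to a carbon of a five-membered ring with two nitrogen atoms and one ring oxygen. C6 is the carbon of the chloromethane, bonded to Cl1. On the right side O7-C6 is the new bond, C6-Cl1 is lost, and Cl1 stands alone as an anion. In kind, the step is a displacement of halide from an alkyl halide by an aryloxide.

How high is the barrier of this step? And which number do you mean when you say "the barrier"? One saddle point can be quoted in several ways, all correct. You need a convention to begin with: the scale is gas-phase electronic energy, from the isolated molecules, where nothing else is named. Both energies and geometries were taken from a neural network potential, OrbMol v2.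

What do you get for the bare electronic energy? This step has a 14.8 kcal/mol barrier, in electronic energy, above the isolated molecules. Now turn to free energy: in free energy (low modes treated after Grimme, 1 atm and 298 K), the barrier from the separated molecules is 11.3 kcal/mol higher than in electronic energy. The treatment of low modes after Grimme places each vibration's entropy between that of a harmonic oscillator and that of a free rotor, closer to the rotor the softer the vibration, and keeps zero-point energy and enthalpy harmonic. Where does the free-energy count stand, then? This step has a 26.1 kcal/mol barrier, in free energy, above the separated molecules. The barrier belongs to one starting conformer.

Where do you count from? You have two zeros here: the two partners taken apart, and the pair they form. Stay with electronic energy and turn to the pair: counting from the complex of both partners instead of the isolated molecules adds 8.1 kcal/mol to the electronic barrier. That gives a 22.9 kcal/mol barrier, in electronic energy, above the complex of the two partners. And in free energy? The pair gives a 24.3 kcal/mol barrier, in free energy, above the two partners' complex. The potential approximates ωB97M-V with def2-TZVPD.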